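`C[C:9](C)=[S+:6][O-:3].CN(C)C(=O)C[C:4]#[CH:1]>>CN(C)C(=O)C[C:4]1=[CH:1][O:3][S:6][C:9]1(C)C`

`C[C:9](C)=[S+:6][O-:3].c1cncc(C[C:4]#[CH:1])c1>>C[C:9]1(C)[S:6][O:3][CH:1]=[C:4]1Cc1cccnc1`

One class holds both reactions shown: taken from left to right as drawn, either one is a 1,3-dipolar cycloaddition of a sulfine (a thiocarbonyl oxide) to an alkyne.

The single change between the two structures is one group: the dimethylcarbamoyl member carries a dimethylcarbamoyl group, bound through its carbonyl carbon, where the 3-pyridyl member carries a 3-pyridyl group, bound through a carbon of the pyridine ring. On the left-hand side of each reaction stand two separate molecules: the sulfine, with two methyl groups on C9, and a terminal alkyne, with hydrogen on C1 and a methylene carbon on C4. On the right-hand side stands one molecule, with a five-membered ring that runs C9, S6, O3, C1, C4 and back to C9. The new bonds, the same in both reactions, are C9-C4 and O3-C1. The C4-C1 triple bond drops to a double bond, the C9-S6 double bond drops to a single bond, and the formal charges on S6 and O3 are gone. The changed group sits further off: on both sides the methylene carbon stands between it and C4.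

A reaction energy is, for both members, the difference between the separate, relaxed molecules of the two sides, left-hand side subtracted from right-hand side; two reaction energies within 1.0 kcal/mol of each other are too close to call; otherwise the more negative one is named as the lower; the four reaction energies are electronic energies, computed at B3LYP-D3(BJ)/def2-SVP; the four numbers rest on the structures optimised in the gas phase.

The dimethylcarbamoyl member's reaction energy in the gas phase amounts to -60.7 kcal/mol, the 3-pyridyl member's to -59.3 kcal/mol: a difference of 1.4 kcal/mol, and the dimethylcarbamoyl member lies lower.

In a conductor-like polarizable continuum model of acetonitrile the reaction energy of the dimethylcarbamoyl member is -55.5 kcal/mol and that of the 3-pyridyl member -54.6 kcal/mol; with a difference of 0.9 kcal/mol no lower member is named.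

Subtracting the dimethylcarbamoyl member's reaction energy from the 3-pyridyl member's gives the energy of a formal exchange: the 3-pyridyl member's reaction forwards, the dimethylcarbamoyl member's backwards.

The shifts from the gas phase to the conductor-like model of acetonitrile are +5.2 kcal/mol (the dimethylcarbamoyl member) and +4.7 kcal/mol (the 3-pyridyl member); the difference between the two changes by 0.5 kcal/mol, from +1.4 kcal/mol to +0.9 kcal/mol.

For 566 pairs from 461 reactions of the class, a reaction energy shifts by 4.7 kcal/mol in the median, a difference by 0.5 kcal/mol (sizes only); eight in ten differences change by 1.0 kcal/mol at most; for the 435 pairs that can be ranked in the gas phase, the ranking in the conductor-like model of acetonitrile is the same in 411, reversed in 1 and too close to call in 23; this pair was itself counted.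

In the case of one more pair from this class, estimate the difference in the conductor-like model of acetonitrile by the one in the gas phase; eight times out of ten the two lie within 1.0 kcal/mol; the lower member stays the lower in 411 of 435 pairs that can be ranked; the 0.5 kcal/mol of a difference compares with 4.7 kcal/mol for a reaction energy on its own: at least double; whether the continuum model is right in itself, these counts do not say.

For this pair the rule is off by 0.5 kcal/mol, a miss within the 1.0 kcal/mol that covers eight pairs in ten; and a ranking is possible in the gas phase (the dimethylcarbamoyl member lower) but not in the conductor-like model of acetonitrile.

How often such an estimate holds was counted on some computed cases of the class; for further cases it may hold less often.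

The def2-SVP basis is too small for the bonds of oxidised sulfur. B3LYP-D3(BJ)/def2-SVP puts the gas-phase reaction energies too low: on the same geometries ωB97M-V/def2-TZVP gives -48.5 kcal/mol for the dimethylcarbamoyl member and -47.4 kcal/mol for the 3-pyridyl member.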